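`COC(=O)[C:3]1=[C:7]([N+](=O)[O-])[C@H:9]2O[C@@H:8]1[CH:5]=[CH:1]2`

Which of the bonds C9-C1, C8-C5, C5-C1, C7-C3, C9-C7 and C3-C8 have to be made or broken in `COC(=O)[C:3]1=[C:7]([N+](=O)[O-])[C@H:9]2O[C@@H:8]1[CH:5]=[CH:1]2>>COC(=O)[c:3]1[c:7]([N+](=O)[O-])[cH:9]o[cH:8]1.[CH:1]#[CH:5]`? As drawn, from left to right, this step is a retro-Diels-Alder loss of an alkyne from a 7-oxanorbornadiene to a furan.

Two carbon-carbon single bonds break, C9-C1 and C8-C5. No pair of atoms that stands apart in the reactant becomes bonded. The other four bonds named are present on both sides and change in order.

What surrounds these atoms in the reactant? Its six-membered carbon ring runs C3, C7, C9, C1, C5, C8, and one oxygen bridges C8 and C9. Each of these two bridgehead carbons carries one hydrogen. The ring holds two double bonds, C7-C3 and C5-C1. C5 and C1 each carry one hydrogen and no other substituent.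

Where do the substituents stand? C3 bears the methyl ester group, bonded through its carbonyl carbon. C7 bears the nitro group, bonded through its nitrogen, which has a formal positive charge, while one of its oxygens has a formal negative charge. The molecule as a whole is neutral.

What is new on the product side? The five-membered ring of C9, C7, C3, C8 and the oxygen remains as a furan. C9-C7 rises to a double bond, as does C3-C8, and C7-C3 drops to a single bond. The ester and nitro groups stay where they were. C5-C1 rises to a triple bond, and these two carbons leave as acetylene.

Barriers from the reactant at its lowest located minimum, in electronic energy, in the gas phase, on geometries optimised at B3LYP-D3(BJ)/def2-SVP. This step's barrier reads 37.1 kcal/mol at M06-2X/def2-TZVP and 40.8 kcal/mol at ωB97M-V/def2-TZVP, a move by +3.7 kcal/mol. Of its class 153 steps are computed alike: for them that move has a median of +3.8 kcal/mol, and eight of ten lie between +3.4 kcal/mol and +4.3 kcal/mol: this step lies inside that span. The barrier at M06-2X/def2-TZVP with the class's median added came within 0.5 kcal/mol of the barrier at ωB97M-V/def2-TZVP in eight of ten or more of these steps: allow for as much on a next step of the class. This step's own sum, 40.9 kcal/mol, misses its barrier at ωB97M-V/def2-TZVP by 0.1 kcal/mol: within the allowance.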